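`CC(=O)[C@@]1(C)C[C@H:8]2[N:4]=[N:5][C@@H:9]1[CH:7]=[N:3]2>>CC(=O)[C@@]1(C)C[CH:8]=[N:3][CH:7]=[CH:9]1.[N:5]#[N:4]`

`C[C@@]1(S(C)(=O)=O)C[C@@H:8]2[N:4]=[N:5][C@H:9]1[CH:7]=[N:3]2>>C[C@@]1(S(C)(=O)=O)C[CH:8]=[N:3][CH:7]=[CH:9]1.[N:5]#[N:4]`

The pair shown is made of two reactions of a single class: each time, from left to right as drawn, a retro-Diels-Alder loss of dinitrogen from the bridged adduct of an azine and an alkene or allene.

The acetyl member and the methylsulfonyl member share one ring skeleton and one set of bond changes. On the left-hand side of each stands a single bicyclic molecule; on the right-hand side stand two molecules, a six-membered ring holding one nitrogen atom and dinitrogen. In the bicyclic molecule the bridgehead carbons C8 and C9 are linked by three bridges: N4 with N5, N3 with C7, and a methylene carbon on C8 with a quaternary carbon on C9. C9-N5 and N4-C8 break, and N4 and N5 stand apart as dinitrogen, where N5-N4 rises to a triple bond. In the ring, C9-C7 rises to a double bond, C8-N3 rises to a double bond, and N3-C7 drops to a single bond. No new bond joins atoms that are unbonded on the left-hand side. The one changed group is acetyl in the acetyl member and methylsulfonyl in the methylsulfonyl member. On both sides of each reaction it stands on the quaternary carbon, which is bonded directly to C9 and is separated from C8 by the methylene carbon.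

Right-hand side less left-hand side, taken between the separate, relaxed molecules of the two sides: that is either member's reaction energy; the level B3LYP-D3(BJ)/def2-SVP and the gas phase are common to the four reaction energies; the four numbers rest on the structures optimised at B3LYP-D3(BJ)/def2-SVP, on which the harmonic frequencies are computed at the same level; a difference of 1.0 kcal/mol or less is too close to call; above that, the lower reaction energy is the more negative or less positive one; the zero-point-corrected energy of a molecule is its electronic energy together with what its harmonic vibrations hold at absolute zero. In electronic energy, -31.1 kcal/mol is computed as the reaction energy of the acetyl member, -34.3 kcal/mol as that of the methylsulfonyl member: the methylsulfonyl member is lower in reaction energy by 3.2 kcal/mol. In the zero-point-corrected energy the reaction energy of the acetyl member is -35.6 kcal/mol and that of the methylsulfonyl member -38.8 kcal/mol: a difference of 3.2 kcal/mol, and the methylsulfonyl member lies lower. The difference, the methylsulfonyl member's reaction energy less the acetyl member's, is what a formal exchange would cost or give: the methylsulfonyl member's reaction forwards together with the acetyl member's backwards. The acetyl member's reaction energy shifts by -4.5 kcal/mol between electronic energy and the zero-point-corrected energy; the methylsulfonyl member's shifts by -4.5 kcal/mol; the difference is -3.2 kcal/mol both times: unchanged to the tenth. For this class the count runs over 416 pairs, which draw on 385 reactions: signs aside, the median is 4.1 kcal/mol for a reaction energy's shift and 0.1 kcal/mol for a difference's change, and 0.2 kcal/mol bounds the change in eight pairs out of ten; of 191 pairs with a lower member in electronic energy, that member is still the lower in the zero-point-corrected energy in 183, the other one in none, and the call is too close in 8; the pairs counted for the class include this pair. Looking ahead to the next pair of this class, no correction is applied: the difference in electronic energy is taken over in the zero-point-corrected energy, and eight times out of ten that misses by 0.2 kcal/mol or less; the lower member stays the lower in 183 of 191 pairs that can be ranked; a difference changes by 0.1 kcal/mol in the median, a reaction energy on its own shifts by 4.1 kcal/mol: at least twice as much; the counts compare one setting with the other and give no verdict on the harmonic treatment. The rule holds exactly here: the difference is the same to the tenth at both settings; in electronic energy as in the zero-point-corrected energy, the lower reaction energy belongs to the methylsulfonyl member.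

How often such an estimate holds was counted on some computed cases of the class; for further cases it may hold less often.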